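What stays the same on both sides of this catalytic step is the sulfonyl urea arm with its methyl-bearing benzene ring, along with the pyrazole ring fused to the aryl ring that carries the urea nitrogen. Here is the step: `[Pd+:5]<-1(<-[P:6](C)(C)C)(<-[P:1](C)(C)C)(<-[CH2:2]=[CH2:4]1)[c:3]1cc(c2cn[nH]c2c1)NC(NS(=O)(c1cc(C)ccc1)=O)=O>>[Pd+:5]<-1<-2([CH2:4][CH2:2][c:3]32[cH]1c(c1cn[nH]c1c3)NC(NS(=O)(=O)c1cc(ccc1)C)=O)(<-[P:6](C)(C)C)<-[P:1](C)(C)C`. The step is the shift of an aryl carbon from cationic palladium to a bound alkene. As drawn, C3-C2 forms, Pd5-C2 breaks and Pd5-C3 loosens. The neural network potential OrbMol v2 gave the structures and energies. Read the metal first. The ligands on Pd5 at the start include two trimethylphosphine ligands. Beside them Pd5 holds the aryl carbon C3 and, side-on, the alkene C2-C4. The system is a singly charged cation, treated without a counterion. The alkene starts in the plane of the other ligands, so no turn from an upright form is in the barrier. At the start C3 stands across Pd5 from P6, at the end C4 from P1; forms with the ligands rearranged were not examined. The ring that moved stays on Pd5 at the end, side-on through C3 and its neighbour.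

The forecaster was given the structures, the type of step, the method and a remark on the start, and no number. The forecaster began at the metal, where the cationic charge made the alkene a good electrophile at C2 and the aryl carbon already sat beside it, ready to migrate with no prior isomerisation. It judged that the strongly donating phosphines loosened both the alkene and the metal-aryl bond, which helped, yet they also stabilised the cation, and it settled on a moderate barrier rather than a very low one. It allowed that some turning cost might still be paid if the true start preferred a slight twist. It set aside the fused ring and the urea as remote from the changing bonds, acting through mild electronic effects, and it thought any gas-phase contacts of the long sulfonyl urea arm would persist along the path. It counted the new carbon-carbon sigma bond and the arene contact with the metal as the gains, and called the step clearly exothermic. For the saddle point it pictured a compact cyclic arrangement, fairly early to middling, with the metal-aryl bond only slightly stretched.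

Start with the new bond in the calculation. Before the step C3-C2 is 2.62 Å, at the saddle point 2.09 Å, after the step 1.52 Å. Now take the metal's grip on the aryl carbon. Pd5-C3 runs from 2.05 Å before the step to 2.13 Å at the saddle point. The alkene end that receives the aryl comes next. At the transition state Pd5-C2 comes to 2.29 Å; it is 2.37 Å before the step and 2.73 Å after the step. After the step the former alkene is a saturated chain running from Pd5 through C4 and C2 to C3. Pd5-C4 is 2.12 Å in the transition structure and 2.06 Å after the step. At the transition state C4-C2 reads 1.42 Å; it is 1.35 Å before the step and 1.53 Å after the step. The phosphines take part as well. Pd5-P6 goes from 2.41 Å through 2.31 Å in the transition structure to 2.24 Å, and Pd5-P1 is 2.30 Å before the step, 2.34 Å at the saddle and 2.40 Å after the step. Set this against the forecast. The guess for C3-C2 at the saddle, 2.02 Å, was 0.07 Å too short. For Pd5-C3 in the transition state the guess, 2.13 Å, equals what was computed. Then come the energies. OrbMol v2 imitates ωB97M-V/def2-TZVPD; a small network taught at that level on similar steps corrected its electronic energies. How much does the shift cost? The zero is the first minimum, with gas-phase electronic energy. The step takes a climb of 9.9 kcal/mol to the saddle point. The path was followed from a single initial conformer. On the barrier the forecaster offered 16.0 kcal/mol, which is 6.1 kcal/mol too high. What does the shift pay? The second minimum sits 25.2 kcal/mol below the first. That leaves a barrier that comes to 35.1 kcal/mol for the way back. On the end minus the start the forecaster offered -13.0 kcal/mol, which is 12.2 kcal/mol too high.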